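Which bonds have to change when these two partners join into a ring, and how high is the barrier on the way there?

In `COc1ccc([C:2]#[N+:9][CH2-:8])cc1.O=C[CH:6]=[CH2:4]>>COc1ccc([C:2]2=[N:9][CH2:8][CH2:4][C@@H:6]2C=O)cc1` two bonds have to be made and none has to break outright: C2-C6 forms, C8-C4 forms, and C6-C4 drops to a single bond.

Read the partner with the formal charges along its chain. A six-membered carbon ring carries a methoxy group at one end and, opposite it, C2. C2 is tied by a triple bond to N9, which bears a formal plus charge, and N9 is tied to C8, a methylene end with a formal minus charge. The chain therefore has two carbon ends, C2 and C8, with N9 between them.

The other partner, `O=C[CH:6]=[CH2:4]`, offers two carbons joined by a double bond. C4 is the terminal methylene carbon, and C6 is the carbon next to it, which carries the formyl group. That formyl group appears unchanged in the product, still on C6.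

Now pair the ends: C2 binds C6, and C8 binds C4. Count round the product's ring and you pass C2, N9, C8, C4 and C6, five atoms in all. The triple bond at C2 appears there as a double bond to N9, and the product is drawn with no formal charges. C6 is a stereocentre as drawn, with its hydrogen, the formyl group, C2 and C4 around it. Both new bonds arise in the same step, and at its saddle point the formyl group is s-trans to the reacting C6-C4 double bond.

So how high is that step?

No structure was relaxed in a solvent: each number there rests on single points at the gas-phase geometries and is set against the gas phase; energies are electronic, at B3LYP-D3(BJ)/def2-SVP, the barrier counted from the complex of the two partners; 0.5 kcal/mol or less counts as about the same.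

For this step the calculation finds a barrier of 1.5 kcal/mol in the gas phase.

In the conductor-like model acetonitrile lowers the barrier by 0.1 kcal/mol and toluene lowers it by 0.1 kcal/mol: both count as about the same as in the gas phase.

In SMD acetonitrile raises the barrier by 0.1 kcal/mol and toluene raises it by 0.2 kcal/mol: both count as about the same as in the gas phase.

Which of the two continuum models is used, the conductor-like one or SMD, moves the barrier by no more than 0.5 kcal/mol for either solvent.

By charge is meant the IAO charge.

The labelled atoms are C2, the carbon on the ring that bears the methoxy group; N9, the nitrogen; C8, the methylene end; C6, the carbon with the formyl group; and C4, the terminal methylene carbon: C2-C6 and C8-C4 form between them, and C6-C4 drops to a single bond.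

The labelled atoms bear about as much charge, whatever its sign, at the transition state as at the reactant end of the path.

Of every 100 steps computed alike whose labelled atoms bear about as much charge, signs aside, at the transition state, acetonitrile in the conductor-like model lowers the barrier in 54, leaves it about the same in 33 and raises it in 13: this step is one of the 33 with about the same barrier; in SMD acetonitrile leaves this step's barrier about the same.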